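`CC(C)C=[C:3]=[O:8].O=[C:6]=[CH:7]C(F)(F)F`

We have two bonds to make on this board, C7-C3 and C6-O8, and the step as drawn is `CC(C)C=[C:3]=[O:8].O=[C:6]=[CH:7]C(F)(F)F>>CC(C)/C=[C:3]1\[O:8][C:6](=O)[C@H:7]1C(F)(F)F`. C3-O8 drops to a single bond, and C7-C6 drops to a single bond. The atoms of each pair stay joined. As drawn, from left to right, this step is a [2+2] cycloaddition of two ketenes to a 4-alkylidene beta-lactone (the diketene type).

Let us read the labels. C3 is the central carbon of the ketene that carries the isopropyl group, and O8 is its oxygen. C6 is the central carbon of the other ketene, and C7 is the carbon that bears the trifluoromethyl group. So C7 joins C3, C6 joins O8, and the atoms C3, O8, C6 and C7 make up the ring of the product. C3 stays doubly bonded to the carbon with the isopropyl group, now outside the ring, and C6 carries its own oxygen as a carbonyl group.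

The saddle point and the minima on both sides are optimised at B3LYP-D3(BJ)/def2-SVP in the gas phase, and every other level here is a single point on those geometries. So two questions stand on the board. How high is the barrier at the geometry's own level? And how far does that number differ at each of the other levels? Energies are given in electronic energy at B3LYP-D3(BJ)/def2-SVP in the gas phase, unless something else is named, and a barrier is counted from the separated molecules.

We take the single points one at a time and look at the shifts. Going from B3LYP-D3(BJ)/def2-SVP to B3LYP/6-31G(d)//B3LYP-D3(BJ)/def2-SVP, in electronic energy in the gas phase, raises the barrier, counted from the separated molecules, by 2.7 kcal/mol. We now hold that basis set and change the functional, and going from B3LYP-D3(BJ)/def2-SVP to M06-2X/6-31G(d)//B3LYP-D3(BJ)/def2-SVP, in electronic energy in the gas phase, moves the barrier, counted from the separated molecules, by 0.6 kcal/mol, which counts as about the same. The remaining single point has a different functional and a different basis set again, and going from B3LYP-D3(BJ)/def2-SVP to ωB97X-D/def2-TZVP//B3LYP-D3(BJ)/def2-SVP, in electronic energy in the gas phase, raises the barrier, counted from the separated molecules, by 3.3 kcal/mol.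

With the shifts on the board, we write down the barriers themselves, level by level. Keeping the structures of the saddle point and of the minima on both sides as B3LYP-D3(BJ)/def2-SVP gave them, the barrier in electronic energy above the separated molecules in the gas phase is 24.2 kcal/mol at B3LYP-D3(BJ)/def2-SVP, 26.9 kcal/mol at B3LYP/6-31G(d), 24.7 kcal/mol at M06-2X/6-31G(d) and 27.4 kcal/mol at ωB97X-D/def2-TZVP.

Now the reaction energies, in the same order of levels. The step as drawn carries a reaction energy of -29.9 kcal/mol in electronic energy between the separate, relaxed molecules of the two sides at B3LYP-D3(BJ)/def2-SVP in the gas phase. Our opening single point gives a reaction energy of -27.4 kcal/mol in electronic energy between the separate, relaxed molecules of the two sides at B3LYP/6-31G(d)//B3LYP-D3(BJ)/def2-SVP in the gas phase. The next one gives a reaction energy of -34.5 kcal/mol in electronic energy between the separate, relaxed molecules of the two sides at M06-2X/6-31G(d)//B3LYP-D3(BJ)/def2-SVP in the gas phase. The remaining one gives a reaction energy of -28.2 kcal/mol in electronic energy between the separate, relaxed molecules of the two sides at ωB97X-D/def2-TZVP//B3LYP-D3(BJ)/def2-SVP in the gas phase.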